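In the step `C[C:8]1(C)[C:4](=O)[O:5][C@H:9]1c1cccc(C(F)(F)F)c1>>C[C:8](C)=[CH:9]c1cccc(C(F)(F)F)c1.O=[C:4]=[O:5]`, two methyl groups sit on C8, and C9 carries one hydrogen and a phenyl ring with a trifluoromethyl group in the meta position. The step drawn here, read from left to right, is a loss of carbon dioxide from a beta-lactone ([2+2] cycloreversion to an alkene). The reactant, `C[C:8]1(C)[C:4](=O)[O:5][C@H:9]1c1cccc(C(F)(F)F)c1`, is one molecule with a four-membered ring of three carbons and one oxygen. Within that ring, C8 is bonded to the carbonyl carbon C4 and to C9, and the ring oxygen O5 links C4 to C9. C8 carries no hydrogen. C4 also bears a carbonyl oxygen that has no label, doubly bonded on the left of the arrow. On the right of the arrow stand two separate molecules. The first, `C[C:8](C)=[CH:9]c1cccc(C(F)(F)F)c1`, is an alkene whose double bond joins C8 to C9 and is attached directly to the aryl ring. The second, `O=[C:4]=[O:5]`, is carbon dioxide, in which C4 stands between O5 and the unlabelled oxygen. Two bonds of the ring break: C8-C4 and C9-O5. The product side joins no pair of atoms that was unbonded in the reactant. C8-C9 rises to a double bond, and O5-C4 rises to a double bond. The stereocentre at C9 is gone on the product side, and with two identical methyl groups on C8 the alkene has no cis and trans forms. The two levels differ in how the energy is computed, not in the structures: the geometries are those of B3LYP-D3(BJ)/def2-SVP; reaction energies are differences between the separate, relaxed molecules of the two sides; the comparison is of electronic energies in the gas phase. At M06-2X/def2-TZVP this step's reaction energy is -11.6 kcal/mol; at ωB97M-V/def2-TZVP it is -9.2 kcal/mol; the shift is +2.4 kcal/mol. In this class, with 172 steps counted, the median shift is +1.9 kcal/mol and eight of ten fall between +1.2 kcal/mol and +2.3 kcal/mol; this step is among those counted and lies over that span. With a further step of this class in hand, add 1.9 kcal/mol to its reaction energy at M06-2X/def2-TZVP to estimate the one at ωB97M-V/def2-TZVP, usually to within 0.7 kcal/mol, that span's farthest reach from its median; it is the shift's spread that the margin measures: how near either level comes to the true value is another matter. Worked on this step, -11.6 kcal/mol plus 1.9 kcal/mol makes -9.7 kcal/mol, where ωB97M-V/def2-TZVP gives -9.2 kcal/mol; the two values lie 0.5 kcal/mol apart, inside the margin; a step beyond the span's end nearer the median can still lie inside the margin, which is the span's longer side.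

How often such an estimate holds was counted on some computed cases of the class; for further cases it may hold less often.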